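In `[O:6]=[CH2:9].CC(O)[CH:5](N)[OH:4]>>[OH:6][CH3:9].CC(O)[C:5](N)=[O:4]`, the bonds to be made are C9-H5 and O6-H4, and the bonds to be broken are C5-H5 and O4-H4. The class of this step gathers steps that start from two molecules, drawn from a public data set and recomputed alike, in each of which, as here, a carbon-hydrogen bond forms, a hydrogen-oxygen bond forms, a carbon-hydrogen bond breaks, a hydrogen-oxygen bond breaks, a carbon-oxygen single bond becomes a double bond and a carbon-oxygen double bond becomes a single bond. Of a structure only the changing bonds, and which of them have an atom in common, decide on membership; 9 non-hydrogen atoms is the largest member's size. One partner is formaldehyde: O6 is doubly bonded to C9, and C9 carries two hydrogens. The other partner is a three-carbon chain whose reacting centre is C5. This carbon bears an amino group, the hydroxyl oxygen O4 with its hydrogen H4, and the hydrogen H5; its fourth bond leads to a carbon that carries a hydroxyl group and a methyl group. Each hydrogen stays with one element as it changes partner: H5 passes from carbon to carbon, and H4 passes from oxygen to oxygen. C9-O6 drops to a single bond, and C5-O4 rises to a double bond. At the saddle point the reacting atoms form a ring of six atoms, in the sequence C5, H5, C9, O6, H4, O4. New in the products are methanol, whose C9 now bears three hydrogens and whose O6 bears the former H4, and an amide, whose C5 now bears O4 as a carbonyl oxygen. Counted from the separated molecules: electronic energies, gas phase, geometries from B3LYP-D3(BJ)/def2-SVP throughout. This step's barrier reads 15.6 kcal/mol at B3LYP/def2-SVP and 12.0 kcal/mol at B3LYP-D3(BJ)/def2-SVP, a move by -3.6 kcal/mol. Eight of ten of the 30 steps of its class computed alike show a move between -5.1 kcal/mol and -3.3 kcal/mol, with a median of -4.2 kcal/mol: this step lies inside that span. What carries over to a next step computed alike is the barrier at B3LYP/def2-SVP plus the class's median, with an allowance of 0.9 kcal/mol, as an estimate of the barrier at B3LYP-D3(BJ)/def2-SVP: eight of ten or more of the counted steps lay inside. This step's own barriers, 15.6 kcal/mol at B3LYP/def2-SVP and 12.0 kcal/mol at B3LYP-D3(BJ)/def2-SVP, differ by 3.6 kcal/mol; adding the median gives 11.4 kcal/mol and leaves 0.6 kcal/mol: within the allowance. This step is one of the 30 steps counted.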